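`C[CH:5]=[CH2:6].O[CH:2]([OH:8])[CH3:3]`

C2 of acetaldehyde hydrate, a geminal diol, bears one hydrogen, the methyl carbon C3, a hydroxyl group, and a second hydroxyl group made up of O8 and H8; C5 of propene bears one hydrogen and a methyl group and is double-bonded to the methylene end C6: `C[CH:5]=[CH2:6].O[CH:2]([OH:8])[CH3:3]>>O[CH:2]=[O:8].C[CH:5]([CH3:6])[CH3:3]`. A class here gathers steps in which the same bonds change; in this step a carbon-carbon bond forms, a carbon-hydrogen bond forms, a carbon-carbon bond breaks, a hydrogen-oxygen bond breaks, a carbon-oxygen single bond becomes a double bond and a carbon-carbon double bond becomes a single bond; its fellow members are steps that start from two molecules, from a public data set, recomputed here. Membership goes by the changing bonds and by which of them share an atom, not by what else the molecules bear; the largest member has 10 non-hydrogen atoms.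

Which bonds change on the diol? O8-H8 breaks, and C2-C3 breaks. C2-O8 rises to a double bond.

Which bonds change on the alkene? H8 from the diol ends on the methylene carbon C6, where H8-C6 forms. The methyl carbon C3 ends on C5, where C3-C5 forms. C5-C6 drops to a single bond.

Which atoms take part at the saddle point? H8, C6, C5, C3, C2 and O8 form a ring of six atoms there.

What is new in the products? C2 now bears a carbonyl oxygen, O8, beside its hydroxyl group and its hydrogen: this is formic acid, `O=CO`. C5 now bears three methyl groups, C3 and C6 among them, and its hydrogen: this is isobutane, `CC(C)C`.

In this class two molecules meet at the saddle point; level, geometries and harmonic frequencies: B3LYP-D3(BJ)/def2-SVP, gas phase; both barriers count from the separated molecules. To the electronic barrier is added the change in zero-point energy, the energy that a molecule's vibrations keep even at absolute zero. The electronic barrier of this step, 71.7 kcal/mol, becomes 69.2 kcal/mol with zero-point energy: the correction amounts to -2.5 kcal/mol. Among 67 steps of this class the correction runs from -3.3 kcal/mol to -1.3 kcal/mol in four cases of five, with -2.2 kcal/mol as its median; the step told here lies inside that range. Taking 2.2 kcal/mol off the electronic barrier of each of these steps gave the one with zero-point energy to within 1.1 kcal/mol in at least four cases in five: the margin to keep. Tried on this step: 71.7 kcal/mol with 2.2 kcal/mol taken off comes to 69.5 kcal/mol; the calculation gives 69.2 kcal/mol: 0.3 kcal/mol off, inside the margin. This step's electronic barrier is better taken from ωB97M-V/def2-TZVP, which on the same geometries gives 82.4 kcal/mol.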